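Trifluoroacetyl member: `C/[N:1]=[N+:7](\C)[N-:6]C(=O)C(F)(F)F.[CH:8]#[CH:9]>>C[N:1]1[N:7](C)[N:6](C(=O)C(F)(F)F)[CH:9]=[CH:8]1`

3-chlorophenyl member: `C/[N:1]=[N+:7](\C)[N-:6]c1cccc(Cl)c1.[CH:8]#[CH:9]>>C[N:1]1[N:7](C)[N:6](c2cccc(Cl)c2)[CH:9]=[CH:8]1`

One class holds both reactions shown: taken from left to right as drawn, either one is a 1,3-dipolar cycloaddition of an azimine to an alkyne.

One group differs between the two structures: N6 carries a trifluoroacetyl group in the trifluoroacetyl member and a 3-chlorophenyl group in the 3-chlorophenyl member. On the left of each reaction stand two molecules, an open azimine chain N1, N7, N6 and the alkyne C8-C9. N1 and N7 each bear a methyl group, N1-N7 is drawn double, N7 carries the positive formal charge and N6 the negative one. On the right stands one molecule, a five-membered ring of N1, N7, N6, C9 and C8, with no formal charges. The right-hand side has two bonds that the left-hand side lacks: N1-C8 and N6-C9. No bond is gone outright. N1-N7 drops to a single bond, and C8-C9, triple on the left, is double on the right. The changed group sits directly on N6, an atom of the new bond N6-C9, on both sides of the reaction. In the trifluoroacetyl member the carbonyl carbon is the atom bonded to N6, and the three fluorines stand on the next carbon. In the 3-chlorophenyl member a ring carbon is bonded to N6, and the chlorine stands further off, at the meta position of that ring.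

For both members the reaction energy is taken between the separate, relaxed molecules of the two sides, right-hand side less left-hand side; the reaction energies compared are electronic ones, for the gas phase; at neither level is a structure relaxed again: reactants and products stand as optimised at B3LYP-D3(BJ)/def2-SVP; lower means more negative or less positive, and a lower member is named only where the two differ by more than 1.0 kcal/mol.

At M06-2X/def2-TZVP, -59.5 kcal/mol is computed as the reaction energy of the trifluoroacetyl member, -64.4 kcal/mol as that of the 3-chlorophenyl member: the 3-chlorophenyl member is lower in reaction energy by 4.9 kcal/mol.

For the reaction energy at ωB97M-V/def2-TZVP the calculation returns -61.0 kcal/mol for the trifluoroacetyl member and -66.6 kcal/mol for the 3-chlorophenyl member; the 3-chlorophenyl member's reaction energy is the lower of the two, by 5.6 kcal/mol.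

The 3-chlorophenyl member's reaction energy less the trifluoroacetyl member's equals the energy of an exchange on paper, in which the 3-chlorophenyl member's reaction runs forwards and the trifluoroacetyl member's backwards.

Putting ωB97M-V/def2-TZVP in place of M06-2X/def2-TZVP shifts the trifluoroacetyl member's reaction energy by -1.5 kcal/mol and the 3-chlorophenyl member's by -2.2 kcal/mol; that takes the difference from -4.9 kcal/mol to -5.6 kcal/mol: a change of 0.7 kcal/mol.

Within the class (590 counted pairs from 390 reactions), one reaction energy shifts by 2.8 kcal/mol and a pair's difference by 0.3 kcal/mol (median sizes); in eight pairs out of ten the difference changes by 0.7 kcal/mol at most; a lower member can be named at M06-2X/def2-TZVP in 488 pairs: at ωB97M-V/def2-TZVP the same member is lower in 459, the other in none, and the call is too close in 29; this pair is one of the pairs counted for the class.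

If a further pair from the class is to be judged, the difference at M06-2X/def2-TZVP is kept as the estimate at ωB97M-V/def2-TZVP, with 0.7 kcal/mol either way covering eight cases out of ten; the lower member stays the lower in 459 of 488 pairs that can be ranked; a difference changes by 0.3 kcal/mol in the median, a reaction energy on its own shifts by 2.8 kcal/mol: at least twice as much; whether either level is right in itself, these counts do not say.

This pair's own difference changes by 0.7 kcal/mol between the two settings, within the rule's 0.7 kcal/mol; at M06-2X/def2-TZVP as at ωB97M-V/def2-TZVP, the lower reaction energy belongs to the 3-chlorophenyl member.

How often such an estimate holds was counted on some computed cases of the class; for further cases it may hold less often.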